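`O[CH3:4].[H]/[N:8]=[CH:5]/[CH:3]=[C:9]=C`

C4-C9 forms, N8-H4 forms and C4-H4 breaks in the reaction drawn as `O[CH3:4].[H]/[N:8]=[CH:5]/[CH:3]=[C:9]=C>>C=[C:9](/[CH:3]=[CH:5]\[NH2:8])[CH2:4]O`. The class of this step gathers steps that start from two molecules, drawn from a public data set and recomputed at one level, in each of which, as here, a carbon-carbon bond forms, a hydrogen-nitrogen bond forms, a carbon-hydrogen bond breaks, a carbon-carbon single bond becomes a double bond, a carbon-carbon double bond becomes a single bond and a carbon-nitrogen double bond becomes a single bond. Of a structure only the changing bonds, and which of them have an atom in common, decide on membership; 9 non-hydrogen atoms is the largest member's size. One molecule is methanol, `[CH3:4]O`: a single carbon, C4, carrying the hydroxyl group and three hydrogens, one of them H4. The other molecule, `[H]/[N:8]=[CH:5]/[CH:3]=[C:9]=C`, is an open chain of five heavy atoms. Its nitrogen, N8, carries one hydrogen and a double bond to C5. C5 and C3 each carry one hydrogen and are joined by a single bond. C3 has a double bond to C9, and C9 has a second double bond to a terminal methylene carbon, an allene unit with C9 as its middle carbon. The new C4-C9 bond stands at that middle carbon. N8-C5 drops to a single bond, C3-C5 rises to a double bond and C9-C3 drops to a single bond. At the saddle point the reacting atoms form a ring of six atoms. In the product, `C=[C:9](/[CH:3]=[CH:5]\[NH2:8])[CH2:4]O`, C9 bears a hydroxymethyl group through C4, N8 is an amino nitrogen with two hydrogens, and C9 and N8 are drawn cis on the new C3-C5 double bond. Both barriers count from the separated molecules, at B3LYP-D3(BJ)/def2-SVP, with geometries and harmonic frequencies of that level, as ideal gases at 298.15 K and 1 atm each; in this class two molecules meet at the saddle point. To reach a free energy of activation the electronic barrier is corrected for zero-point energy, for thermal enthalpy and, through minus the temperature times its change, for entropy. This step's barrier: 34.5 kcal/mol in electronic energy, 45.8 kcal/mol in free energy; the correction is +11.3 kcal/mol. The entropy term alone comes to +13.3 kcal/mol: at the saddle point two molecules move as one unit, and free motion has turned into vibration. 48 steps of the class are counted: their median correction is +10.1 kcal/mol, and four of five run from +8.0 kcal/mol to +11.2 kcal/mol; this step's correction lies over that range. A margin of 2.1 kcal/mol around the electronic barrier plus 10.1 kcal/mol took in at least four in five of these steps: keep it for a further step. Applied here the rule yields 44.6 kcal/mol, the calculation 45.8 kcal/mol; that leaves 1.2 kcal/mol, which is inside the margin; the margin is the greater distance from the median to an end of the range, so a step past the end nearer the median may still fall inside it. With the geometries unchanged, a better level, ωB97M-V/def2-TZVP, gives this step an electronic barrier of 44.0 kcal/mol.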